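`C/[N+:4]([CH2-:1])=[CH:3]/C#N.C[CH:5]=[CH2:7]>>C[N:4]1[CH2:1][C@@H:5](C)[CH2:7][C@@H:3]1C#N`

`C/[N+:4]([CH2-:1])=[CH:3]/C#N.O=[N+]([O-])[CH:5]=[CH2:7]>>C[N:4]1[CH2:1][C@@H:5]([N+](=O)[O-])[CH2:7][C@@H:3]1C#N`

Taken from left to right as drawn, the one reaction is a 1,3-dipolar cycloaddition of an azomethine ylide to an alkene and so is the other.

Both the methyl member and the nitro member start from one azomethine ylide. In it, N4 carries the positive charge, the methylene carbon C1 carries the negative one, and C3, which bears the cyano group, is double-bonded to N4. The partner on the left-hand side is an alkene, with C7 as its plain methylene end and C5 as the carbon that bears a group. On the right-hand side of each reaction stands a single molecule with a five-membered ring. That ring runs from N4 through C1, C5 and C7 to C3 and back to N4. Two bonds are new on that side: C1-C5 forms and C3-C7 forms. The C7-C5 double bond drops to a single bond. The double bond drawn at N4 is a single bond on the right, and the charges on N4 and C1 are gone. Every pair of atoms bonded on the left is still bonded on the right, so no bond is lost outright. The one group that is changed sits on C5: a methyl group in the methyl member, a nitro group in the nitro member. On both sides it stands directly on an atom whose bonds change: an alkene carbon on the left, a ring carbon bonded to C1 and C7 on the right.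

What is compared throughout is the electronic reaction energy at B3LYP-D3(BJ)/def2-SVP; in the solvent model no structure is relaxed again: reactants and products stand as optimised in the gas phase; which member has the lower, that is the more negative, reaction energy is said only for differences above 1.0 kcal/mol; both reaction energies are defined alike: the difference between the separate, relaxed molecules of the two sides, with the left-hand side subtracted.

The reaction energies in the gas phase are -56.6 kcal/mol (the methyl member) and -59.9 kcal/mol (the nitro member); the difference comes to 3.3 kcal/mol, and the lower value belongs to the nitro member.

The methyl member has a reaction energy of -54.1 kcal/mol in a conductor-like polarizable continuum model of toluene, the nitro member one of -57.1 kcal/mol: the nitro member is lower in reaction energy by 3.0 kcal/mol.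

On paper, the nitro member's reaction forwards and the methyl member's backwards add up to an exchange, whose energy is the nitro member's reaction energy less the methyl member's.

The step from the gas phase to the conductor-like model of toluene changes the reaction energy of the methyl member by +2.5 kcal/mol and that of the nitro member by +2.8 kcal/mol; that takes the difference from -3.3 kcal/mol to -3.0 kcal/mol: a change of 0.3 kcal/mol.

In this class, where 381 pairs of 354 reactions are counted, signs aside, the median is 2.3 kcal/mol for a reaction energy's shift and 0.3 kcal/mol for a difference's change, and 0.5 kcal/mol bounds the change in eight pairs out of ten; a lower member can be named in the gas phase in 298 pairs: in the conductor-like model of toluene the same member is lower in 288, the other in none, and the call is too close in 10; that count includes this pair.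

For a pair of the class that was not counted, take the difference as it stands in the gas phase and use that value in the conductor-like model of toluene: eight pairs out of ten stay within 0.5 kcal/mol; the lower member stays the lower in 288 of 298 pairs that can be ranked; the 0.3 kcal/mol of a difference compares with 2.3 kcal/mol for a reaction energy on its own: at least double; the accuracy of the continuum model is not what these counts test.

In this pair the difference changes by 0.3 kcal/mol, within the rule's 0.5 kcal/mol; in the gas phase as in the conductor-like model of toluene, the lower reaction energy belongs to the nitro member.

How often such an estimate holds was counted on some computed cases of the class; for further cases it may hold less often.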